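`C=C/[CH:3]=[CH:9]\[CH:6]=[CH:8]/[CH2:5]C(OC)OC`

The bond H5-C3 forms and the bond H5-C5 breaks. In the reactant `C=C/[CH:3]=[CH:9]\[CH:6]=[CH:8]/[CH2:5]C(OC)OC`, C5 is a methylene carbon that carries the carbon with the two methoxy groups, and C3 is a doubly bonded carbon that carries the vinyl group. Between them lie C9, C6 and C8, so H5 passes from one end of a five-carbon stretch to the other. The bonds of that stretch change with it: C5-C8 rises to a double bond, C6-C9 rises to a double bond, C8-C6 drops to a single bond and C9-C3 drops to a single bond. In the product `C=C[CH2:3]/[CH:9]=[CH:6]\[CH:8]=[CH:5]\C(OC)OC`, C3 is a methylene carbon between the vinyl group and C9, the two double bonds of the stretch run from C9 to C5, and the carbon with the two methoxy groups stands on C5. No bond to the methoxy groups or the vinyl group changes.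

The saddle point of this shift and the minima on both sides were optimised at B3LYP-D3(BJ)/def2-SVP, and every other level here is a single point on those geometries. How high does the barrier stand at each level? How far does the number differ from one level to another, and what reaction energy does each level give for the two sides? For what comes next, the level is B3LYP-D3(BJ)/def2-SVP in the gas phase and the energies are given in electronic energy, unless something else is named; a barrier is counted from the reactant at its lowest located minimum.

Take the basis set alone to begin with: going from B3LYP-D3(BJ)/def2-SVP to B3LYP-D3(BJ)/def2-TZVP//B3LYP-D3(BJ)/def2-SVP, in electronic energy in the gas phase, raises the barrier, counted from the reactant at its lowest located minimum, by 1.5 kcal/mol. With both functional and basis set exchanged, going from B3LYP-D3(BJ)/def2-SVP to PBE0-D3(BJ)/def2-TZVP//B3LYP-D3(BJ)/def2-SVP, in electronic energy in the gas phase, lowers the barrier, counted from the reactant at its lowest located minimum, by 1.1 kcal/mol. Keeping the basis set of the optimisation and exchanging the functional, going from B3LYP-D3(BJ)/def2-SVP to ωB97X-D/def2-SVP//B3LYP-D3(BJ)/def2-SVP, in electronic energy in the gas phase, moves the barrier, counted from the reactant at its lowest located minimum, by 0.8 kcal/mol, which counts as about the same. The fourth level has that same functional with the basis set exchanged as well: going from B3LYP-D3(BJ)/def2-SVP to ωB97X-D/def2-TZVP//B3LYP-D3(BJ)/def2-SVP, in electronic energy in the gas phase, raises the barrier, counted from the reactant at its lowest located minimum, by 2.6 kcal/mol.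

The barriers themselves come in the same order of levels. With the saddle point and the minima on both sides kept as optimised at B3LYP-D3(BJ)/def2-SVP, the barrier in electronic energy above the reactant at its lowest located minimum in the gas phase comes to 39.3 kcal/mol at B3LYP-D3(BJ)/def2-SVP, 40.8 kcal/mol at B3LYP-D3(BJ)/def2-TZVP, 38.2 kcal/mol at PBE0-D3(BJ)/def2-TZVP, 40.1 kcal/mol at ωB97X-D/def2-SVP and 41.9 kcal/mol at ωB97X-D/def2-TZVP.

Now the reaction energies. The step from `C=C/C=C\C=C/CC(OC)OC` to `C=CC/C=C\C=C\C(OC)OC` carries a 5.7 kcal/mol reaction energy in electronic energy between the separate, relaxed molecules of the two sides at B3LYP-D3(BJ)/def2-SVP in the gas phase. The next level gives a 5.1 kcal/mol reaction energy in electronic energy between the separate, relaxed molecules of the two sides at B3LYP-D3(BJ)/def2-TZVP//B3LYP-D3(BJ)/def2-SVP in the gas phase, and the one after it a 4.8 kcal/mol reaction energy in electronic energy between the separate, relaxed molecules of the two sides at PBE0-D3(BJ)/def2-TZVP//B3LYP-D3(BJ)/def2-SVP in the gas phase. The two remaining levels give a 4.4 kcal/mol reaction energy in electronic energy between the separate, relaxed molecules of the two sides at ωB97X-D/def2-SVP//B3LYP-D3(BJ)/def2-SVP in the gas phase and a 4.1 kcal/mol reaction energy in electronic energy between the separate, relaxed molecules of the two sides at ωB97X-D/def2-TZVP//B3LYP-D3(BJ)/def2-SVP in the gas phase.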